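On seeing `C[CH:5](C)[N+:2](N)(N)/C=[C-:4]/N` beside `C[CH:5](C)/[C:4](N)=C\[N:2](N)N`, the forecaster thought of a shift of the isopropyl carbon from the charged nitrogen to the charged carbon. The forecaster reasoned that neither atom could carry its charge comfortably, and it reasoned that the neutral product should therefore be much the more stable side. That drive, it thought, would pull the transition state toward the reactant in character. The forecaster argued that the geometry of the shift would work against this, since the migrating carbon would have to hover about equally distant from both partners. The forecaster pictured both partial bonds as long and comparably partial, so it judged the transition state to be central. The forecaster assumed that the two methyl groups on the migrating carbon would stabilise whatever character that carbon takes on while it is weakly bound, and it expected this to keep the barrier down. It expected the barrier to come from a balance of the stretched geometry against the driving force.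

What can be read off the drawings alone? In the reactant C5 is bonded to N2, which bears a formal positive charge and two amino groups, and C4 bears a formal negative charge and one amino group. One carbon atom stands between N2 and C4. C5-N2 breaks and C5-C4 forms, so the reacting atoms make a ring of four atoms, and the product is one neutral molecule.

What has to be known next is where C5 stands at the saddle point. The calculation gives lengths of 2.56 Å for C5-C4 and 2.30 Å for C5-N2 at the transition state. Distances alone say nothing on how much bonding is left, and for that a definition is needed: bond orders are Wiberg bond orders in the IAO basis and charges are IAO charges, at B3LYP-D3(BJ)/def2-SVP on the data set's geometries. On that definition the calculation gives a bond order of 0.36 for C5-C4 at the transition state and a bond order of 0.31 for C5-N2. On how far each has come: C5-C4 stands at 34% of its change in bond order, and C5-N2 stands at 65% of its change in bond order. On the pair: on average the two forming and breaking bonds stand at 50% of their change in bond order. And what charge does each reacting atom carry there? The calculation finds C5 with a charge of 0.00 e, C4 with a charge of -0.17 e and N2 with a charge of 0.06 e.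

How high is the saddle point? A convention comes before any answer: unless something else is named, an energy here is an electronic energy at B3LYP-D3/TZVP in the gas phase, and a barrier is counted from the reactant as the data set optimised it on its own. The RGD1 data set gives the energies, at B3LYP-D3/TZVP; ours, on the set's geometries, are the bond orders and charges, at B3LYP-D3(BJ)/def2-SVP; the set assigned the saddle point to this reaction with a trained classifier, and it reports no path followed from it at a DFT level. The calculation gives a barrier of 37.7 kcal/mol in electronic energy at B3LYP-D3/TZVP in the gas phase (above the reactant as the data set optimised it on its own). For the two sides it gives a reaction energy in electronic energy at B3LYP-D3/TZVP in the gas phase (between the molecules of the two sides, each as the data set optimised it on its own) that comes to -52.4 kcal/mol. For the way back it gives a reverse barrier of 90.1 kcal/mol in electronic energy at B3LYP-D3/TZVP in the gas phase (above the product as the data set optimised it on its own).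

Now the verdicts, item by item. On the forming bond: the blind forecast of 2.25 Å for C5-C4 at the transition state came out 0.31 Å too short. On the breaking bond: the forecast of 2.15 Å for C5-N2 came out 0.15 Å too short, which counts as a hit. On the character of the saddle point: the blind forecast that the transition state would be central holds: the saddle point is central. On the height: the blind forecast of 28.0 kcal/mol for the barrier in electronic energy at B3LYP-D3/TZVP in the gas phase (above the reactant as the data set optimised it on its own) came out 9.7 kcal/mol too low.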